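`CCC[C:3]#[N+:4][S-:8].c1ccc([C:5]#[CH:6])nc1>>CCC[c:3]1[n:4][s:8][cH:6][c:5]1-c1ccccn1`

`COC(=O)C[C:3]#[N+:4][S-:8].c1ccc([C:5]#[CH:6])nc1>>COC(=O)C[c:3]1[n:4][s:8][cH:6][c:5]1-c1ccccn1`

Taken from left to right as drawn, the one reaction is a 1,3-dipolar cycloaddition of a nitrile sulfide to an alkyne and so is the other.

Same in both: the alkyne, the reacting core of the nitrile sulfide, and the ring that forms. The left-hand side holds two molecules. One is the nitrile sulfide, the chain C3, N4, S8, with C3-N4 drawn triple, a formal plus on N4 and a formal minus on S8. The other is the alkyne, with C5-C6 drawn triple, a hydrogen on C6 and a pyridine ring on C5, attached through the ring carbon next to the ring nitrogen. The right-hand side holds one uncharged molecule with a new five-membered ring. Its atoms in ring sequence: C3, N4, S8, C6, C5. The right-hand side has two bonds that the left-hand side lacks: C3-C5 and S8-C6. The two triple bonds, C3-N4 and C5-C6, are gone; each of these atom pairs is now joined by a ring bond. The formal charges on N4 and S8 are gone as well. All of this reads identically for the propyl member and the (methoxycarbonyl)methyl member.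

The one changed group is the substituent on C3. In the propyl member it is a straight chain of three carbons. In the (methoxycarbonyl)methyl member it is a methylene bonded to C3, and that methylene carries the methyl ester group. On each side of both reactions the group sits directly on C3, an atom whose bonds change: on the left on the carbon of the triple bond, on the right on the ring carbon between N4 and C5.

Structures are not part of the comparison: reactants and products are those of B3LYP-D3(BJ)/def2-SVP, and so are the harmonic frequencies; what is compared throughout is the reaction energy at B3LYP-D3(BJ)/def2-SVP in the gas phase; reaction energies are ranked with their signs, the more negative being the lower, and not ranked at 1.0 kcal/mol or less apart; for both members the reaction energy is taken between the separate, relaxed molecules of the two sides, right-hand side less left-hand side; the conditions behind a free energy are an ideal gas at 1 atm for each molecule, and 298.15 K; a product that is one molecule has less free motion than the two reactants had, and only the free energy counts that loss of entropy.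

The reaction energies in electronic energy are -82.7 kcal/mol (the propyl member) and -88.4 kcal/mol (the (methoxycarbonyl)methyl member); the two differ by 5.7 kcal/mol, with the (methoxycarbonyl)methyl member the lower.

The propyl member's reaction energy in free energy amounts to -64.2 kcal/mol, the (methoxycarbonyl)methyl member's to -69.4 kcal/mol: the (methoxycarbonyl)methyl member is lower in reaction energy by 5.2 kcal/mol.

The difference, the (methoxycarbonyl)methyl member's reaction energy less the propyl member's, is what a formal exchange would cost or give: the (methoxycarbonyl)methyl member's reaction forwards together with the propyl member's backwards.

The propyl member's reaction energy shifts by +18.5 kcal/mol between electronic energy and free energy; the (methoxycarbonyl)methyl member's shifts by +19.0 kcal/mol: the difference goes from -5.7 kcal/mol to -5.2 kcal/mol, a change of 0.5 kcal/mol.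

In this class, where 363 pairs of 281 reactions are counted, the median sizes are 16.9 kcal/mol for the shift of a reaction energy and 0.3 kcal/mol for the change of a difference; in eight pairs out of ten the change stays at 0.8 kcal/mol or less; a lower member can be named in electronic energy in 186 pairs: in free energy the same member is lower in 170, the other in none, and the call is too close in 16; this pair is part of that count.

In the case of one more pair from this class, no correction is applied: the difference in electronic energy is taken over in free energy, and eight times out of ten that misses by 0.8 kcal/mol or less; the lower member stays the lower in 170 of 186 pairs that can be ranked; single reaction energies are shifted at least twice as much, 16.9 kcal/mol against 0.3 kcal/mol in the median; what is measured is the change of the kind of energy, not the error of the harmonic treatment.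

For this pair the rule is off by 0.5 kcal/mol, a miss within the 0.8 kcal/mol that covers eight pairs in ten; in electronic energy as in free energy, the lower reaction energy belongs to the (methoxycarbonyl)methyl member.

How often such an estimate holds was counted on some computed cases of the class; for further cases it may hold less often.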